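What could the forecaster see, and what stayed hidden? It had the drawn reaction, `c1cccc(c1)[C@@H]1[c:8]2[c:1](c[c:6]([c:11]([cH:9]2)[O:4][CH2:12][CH:3]=[CH2:7])-c2cc3c(cccc3)cc2)CCN(C)C1>>C1N(C)C[C@@H]([C:8]2=[C:1](C=[C:6]([C:11]([C@@H:9]2[CH2:7][CH:3]=[CH2:12])=[O:4])c2cc3ccccc3cc2)C1)c1ccccc1`, and it was told which bonds change: C7-C9 forms and C12-O4 breaks. It saw no energy and no length.

Read left to right, the step is the Claisen rearrangement of an allyl aryl ether.

What do the drawings settle by themselves? In the reactant, O4 links C11 of a benzene ring to the allyl group through C12, and the chain runs on through C3 to C7. C9 is the ring carbon next to C11 that bears hydrogen. C6, on the other side of C11, carries the naphthyl group, and C8, next to C9, carries the carbon with the phenyl group. In the product, C9 carries the allyl group through C7, and C11 is a carbonyl carbon. O4-C11 turns into a double bond, C3-C12 becomes a double bond, C7-C3 becomes a single bond, and C8-C1 becomes double. The benzene ring of the reactant is gone from the product.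

What the drawings leave open is the price of all this. The forecaster reasoned that the step would have to pay for the loss of the benzene ring. It expected the new carbonyl group and the exchange of a carbon-oxygen bond for a carbon-carbon bond to repay that cost only in part. The forecaster judged that the neighbouring groups should have small effects that would roughly cancel or raise the barrier slightly. The forecaster reasoned that the breaking of C12-O4 would drive the growth of the carbonyl group. It expected that bond to be strongly stretched at the transition state. It expected C7-C9 to stay the longer of the two because the ring would resist attack at C9.

What can be set against this? Coordinates and energies rest on OrbMol v2, a neural network potential. Throughout, energies are gas-phase electronic energy, measured from the starting minimum, unless noted.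

So how high is the step? The calculation puts it at a barrier of 37.3 kcal/mol. The blind forecast of 36.0 kcal/mol for the barrier proved 1.3 kcal/mol too low. The barrier comes from a single initial conformer.

And what separates the two drawn structures in energy? The step comes with a reaction energy that comes to 9.9 kcal/mol between the path's two minima.

Next, how do the bonds around the reacting atoms stand at the transition state? For that question, the bond orders are Wiberg values, taken from GFN2-xTB. Around C9, the saddle point has a bond order of 1.20 for C11-C9 in the transition state and a bond order of 1.24 for C9-C8. At the carbonyl carbon, the same structure has a bond order of 1.43 for O4-C11 and a bond order of 1.15 for C11-C6. Within the allyl group, it shows a bond order of 1.48 for C3-C12 and a bond order of 1.45 for C7-C3. Across the ring fusion, it has a bond order of 1.52 for C8-C1.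

That leaves the two bonds named at the outset. What has to be known about the one that breaks? The reactant has C12-O4 measuring 1.44 Å at the reactant end. The transition state shows a bond order of 0.33 for C12-O4 at the saddle and C12-O4 at 2.05 Å at the transition state. The guess of 2.20 Å for C12-O4 came out 0.15 Å too long.

And the bond that forms? The product has C7-C9 of length 1.56 Å at the end of the path. The transition state shows a bond order of 0.36 for C7-C9 at the saddle point and C7-C9 at 2.15 Å in the transition state. The guess of 2.35 Å for C7-C9 was 0.20 Å too long. The potential was fitted to ωB97M-V/def2-TZVPD. The energy of the saddle point was lowered by three tenths of a kcal/mol, to agree with DFT on related steps.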